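The forecaster could see the structures, the bonds that change, the level and the medium, and it could see no number from the calculation. Drawn out, the step is `C1C[N:4](C[C@@H]2CC3C[C@H](O)[C@@H](CC=3C2)O)CCC1.C=C[CH2:5][Br:2]>>C12=C(C[C@@H](C[N+:4]3([CH2:5]C=C)CCCCC3)C1)C[C@@H]([C@@H](C2)O)O.[Br-:2]`. The change drawn is a substitution of halide by a tertiary amine. N4 sits in a ring of six atoms and carries three carbon substituents. C5 carries Br2 and stands next to a vinyl group. N4-C5 forms and C5-Br2 breaks. In the product N4 bears a positive charge and Br2 is a bromide ion.

How high should the barrier be? The forecaster reasoned that two neutral partners would become an ion pair. It reasoned that only the attraction within that pair would support the charge. It expected this to push the barrier up. The forecaster thought that N4 would be a good nucleophile and that C5 would be open to attack. It reasoned that the vinyl group next to C5 should help the transition state through overlap. It concluded that these features should bring the barrier down again.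

How long should the changing bonds be at the transition state? The forecaster pictured a late, charge-separated saddle point. It expected the carbon-bromine bond to be stretched well beyond its normal length. It expected N4-C5 to be well advanced and longer than a finished bond.

Now the calculation. Both energies and geometries come from OrbMol v2 (a neural network potential). Throughout, gas-phase electronic energy is meant, counted from the partners' complex, except where stated. The step comes out with a 23.2 kcal/mol barrier. The blind forecast of 19.0 kcal/mol for the barrier was 4.2 kcal/mol too low. The path was followed from one starting conformer.

What does the saddle point look like? Bond orders (Wiberg) and charges were taken from GFN2-xTB. Around C5 the computed structure has N4-C5-Br2 at 161° in the transition structure. The two changing bonds carry N4-C5 with a bond order of 0.34 at the saddle and C5-Br2 with a bond order of 0.45. The substrate has given up charge at the saddle point, and the allyl bromide has taken up charge at the saddle point.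

How long is N4-C5? The calculation returns N4-C5 at 1.52 Å at the path's end. Next comes N4-C5 measuring 2.01 Å at the transition state. The guess of 2.10 Å for N4-C5 proved 0.09 Å too long.

And C5-Br2? The computed structure has a C5-Br2 separation of 1.96 Å at the start of the path. Beside it stands C5-Br2 measuring 2.55 Å at the saddle point. The forecast of 2.48 Å for C5-Br2 ended up 0.07 Å too short. The potential aims to copy ωB97M-V in def2-TZVPD.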